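`CC(C)O[C:3]1=[CH:2][CH:10]=[C:5](C)[CH2:4][S:7](=O)(=O)[CH2:1]1>>CC(C)O[C:3](/[CH:2]=[CH:10]\[C:5](C)=[CH2:4])=[CH2:1].O=[S:7]=O`

`C[C:5]1=[CH:10][CH:2]=[C:3](c2cc(F)cc(F)c2)[CH2:1][S:7](=O)(=O)[CH2:4]1>>C[C:5](/[CH:10]=[CH:2]\[C:3](c1cc(F)cc(F)c1)=[CH2:1])=[CH2:4].O=[S:7]=O`

As drawn, from left to right, either reaction is a cheletropic loss of sulfur dioxide from a 2,7-dihydrothiepine 1,1-dioxide to a hexa-1,3,5-triene whose middle double bond is cis along the chain.

One group separates the two reactions: the isopropoxy member bears an isopropoxy group on C3, bound through its oxygen, and the 3,5-difluorophenyl member bears a 3,5-difluorophenyl ring on C3, bound through a ring carbon. Everything else in the two reactants is the same. Each reactant is a seven-membered ring of six carbons and one sulfur, and the sulfur carries two oxygens. In the ring, S7 is bonded to the methylene carbons C1 and C4. C1 is bonded to C3, and C4 is bonded to C5, which carries a methyl group. The four carbons C3, C2, C10 and C5 form a chain with double bonds at C3-C2 and C10-C5.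

In both members the same two bonds break, C1-S7 and C4-S7, and no bond forms. C1-C3, C2-C10 and C5-C4 each rise to a double bond; C3-C2 and C10-C5 each drop to a single bond. The changed group sits on C3, which belongs to neither breaking bond and stands next to C1, an atom of the breaking bond C1-S7. The products are sulfur dioxide, which holds S7 and its two oxygens, and an open-chain triene with C1 and C4 as its methylene ends, the methyl group on C5 and the changed group on C3.

A barrier means, for both members, the height above the reactant at its lowest located minimum; every barrier below is computed at B3LYP-D3(BJ)/def2-SVP in the gas phase; both kinds of energy rest on the geometries computed at B3LYP-D3(BJ)/def2-SVP, and the harmonic frequencies are computed there too; gaps of 1.0 kcal/mol or less are left uncalled; a free energy here means 298.15 K and an ideal gas at 1 atm for every molecule.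

In electronic energy the barrier is 18.6 kcal/mol for the isopropoxy member and 22.7 kcal/mol for the 3,5-difluorophenyl member; the gap is 4.1 kcal/mol, and the lower barrier is the isopropoxy member's.

The isopropoxy member's barrier stands at 15.9 kcal/mol and the 3,5-difluorophenyl member's at 19.0 kcal/mol in free energy; the gap is 3.1 kcal/mol, and the lower barrier is the isopropoxy member's.

The change from electronic energy to free energy moves the isopropoxy member's barrier by -2.7 kcal/mol and the 3,5-difluorophenyl member's by -3.7 kcal/mol; with its sign, as the 3,5-difluorophenyl member's barrier less the isopropoxy member's, the gap reads +4.1 kcal/mol and then +3.1 kcal/mol: a move of 1.0 kcal/mol.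

Taking the counted pairs of the class together, 128 pairs of 92 reactions, the sizes of the moves have these medians: 4.3 kcal/mol for a barrier, 0.4 kcal/mol for a gap; for eight of ten gaps the move is 0.8 kcal/mol or less; of the 67 pairs with a called gap in electronic energy the order is the same in free energy for 53, the other way round for none and too close to call for 14; this pair is among those counted.

As for a further pair of this class, the gap in free energy is usually found within 0.8 kcal/mol of the gap in electronic energy; a barrier by itself moves by 4.3 kcal/mol in the median, at least twice as far as a gap (0.4 kcal/mol); none of these numbers says how accurate the harmonic treatment is.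

Worked on this pair: a move of 1.0 kcal/mol, beyond the allowance of 0.8 kcal/mol; the pair's order holds: the isopropoxy member has the lower barrier in electronic energy and in free energy.

How often such an estimate holds was counted on some computed cases of the class; for further cases it may hold less often.

Outside that comparison, on the same geometries, the more reliable ωB97M-V/def2-TZVP gives electronic barriers of 36.5 kcal/mol for the isopropoxy member and 38.5 kcal/mol for the 3,5-difluorophenyl member. In free energy, by the same corrections as above, they become 33.8 kcal/mol for the isopropoxy member and 34.8 kcal/mol for the 3,5-difluorophenyl member, so there the two barriers are too close to rank.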